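A: What the forecaster could see: the reactant `CO[C@@H:4]1[C@H](C)C[CH2:9]1`, the products `CO[C:4]1=[CH:9]C[C@H]1C` and `[H][H]`, the list of bonds that change, the method and the medium. What it could not see: any number from the calculation.

B: Read me the structures before the reasoning.

A: A four-membered carbon ring. C4 carries the methoxy group and H4. Its ring neighbour C9 carries H9. The methyl group stands on the other ring neighbour of C4. C4-H4 breaks, C9-H9 breaks, H4-H9 forms. In the drawing C4-C9 rises to a double bond. The reacting atoms C4, C9, H9 and H4 make a ring of four at the saddle point.

B: How did the forecaster get from there to a barrier?

A: The forecaster reasoned that a four-centre loss of dihydrogen from saturated carbons should be very costly. It thought the electrons could not flow in a favourable cyclic sense, and that the two hydrogens would have to be pushed close while still partly bound to carbon. The forecaster expected the oxygen lone pair to ease a developing electron deficiency at C4. It reasoned that the change from the saturated ring to the unsaturated one would add cost again.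

B: And the look of the saddle point?

A: The forecaster expected it to lie toward the product side, since the ring would have to flatten. It pictured the bond between the two hydrogens as almost complete there. The forecaster expected H4 to leave as a hydride and H9 as a proton, so that C4-H4 would be greatly stretched.

B: Then the geometry. What are the carbon-hydrogen bonds in the reactant?

A: The calculation gives a C4-H4 distance of 1.11 Å in the reactant as the data set optimised it and a C9-H9 distance of 1.10 Å.

B: And at the saddle point?

A: There the calculation gives 1.17 Å for H4-H9 and 1.73 Å for C4-H4 and 1.46 Å for C9-H9 at the transition state. For reference, it gives an H4-H9 distance of 0.75 Å in the products as the data set optimised them together.

B: Lengths are one measure. What of bond orders and charges?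

A: A definition is needed: by bond order is meant the Wiberg bond order in the IAO basis, by charge the IAO charge, at B3LYP-D3(BJ)/def2-SVP on the data set's geometries. On how far each bond has come: C4-H4 has made 72% of its change in bond order at the transition state, and C9-H9 has made 70% of its change in bond order. For the new bond, H4-H9 has made 23% of its change in bond order. Over all of them, the three forming and breaking bonds have made 55% of their change in bond order on average.

B: Where do the charges on the two hydrogens stand?

A: In the reactant the calculation gives a charge of 0.10 e on H4 in the reactant as the data set optimised it and a charge of 0.12 e on H9. At the saddle point it gives a charge of -0.28 e on H4 at the transition state and a charge of 0.24 e on H9. The carbons there show a charge of 0.31 e on C4 and a charge of -0.40 e on C9.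

B: Now the energies. Under which convention?

A: For the energies, what follows is electronic energy with zero-point energy at B97-D3/def2-mSVP in the gas phase wherever nothing else is named, with each barrier counted from the reactant as the data set optimised it. The energies at B97-D3/def2-mSVP are those of the data set of Grambow, Pattanaik and Green; the set checked that the motion of the imaginary mode fits the bonds that change and reports no path followed down from the saddle point; bond orders, charges and any energy named at B3LYP-D3(BJ)/def2-SVP are ours, on the data set's geometries. The calculation gives a 100.4 kcal/mol barrier in electronic energy with zero-point energy at B97-D3/def2-mSVP in the gas phase (above the reactant as the data set optimised it).

B: And between the two sides?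

A: The calculation gives a reaction energy of 21.2 kcal/mol in electronic energy with zero-point energy at B97-D3/def2-mSVP in the gas phase (between the two sides as the data set optimised them). For the back reaction it gives a 79.2 kcal/mol reverse barrier in electronic energy with zero-point energy at B97-D3/def2-mSVP in the gas phase (above the products as the data set optimised them together, as one complex).

B: Go through the guesses one at a time. The barrier?

A: On the barrier: the blind forecast of 97.0 kcal/mol for the barrier in electronic energy with zero-point energy at B97-D3/def2-mSVP in the gas phase (above the reactant as the data set optimised it) came out 3.4 kcal/mol too low.

B: The position of the transition state?

A: On the position: the blind forecast that the transition state would be late does not hold: the transition state is central.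

B: The new bond?

A: On its length: the blind forecast of 0.98 Å for H4-H9 at the transition state came out 0.19 Å too short.

B: And the bond at the carbon that carries the methoxy group?

A: On that length: the forecast of 1.55 Å for C4-H4 came out 0.18 Å too short.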